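How high is the barrier when a methyl radical adds to this ring, and how long is the forming bond at the saddle point?

Let us begin with what the forecaster could see, and what not. It saw the structures and the bonds that change, but it had no energy and no length from any calculation. The reaction as drawn is `O([c:2]1[cH:6][c:7]2OC(CCc2cc1)=O)Cc1ccccc1F.[CH3:3]>>C1C=C2CCC(=O)O[C:7]2[C@@H:6]([C:2]=1OCc1ccccc1F)[CH3:3]`. In kind, the step is an addition of a small carbon radical to a carbon of a six-membered aromatic ring.

Read the drawing with care. C6 carries a hydrogen and sits in the ring between C2 and C7. C2 bears the oxygen of the fluorobenzyl ether, and C7 bears the ring oxygen of the lactone. The methyl carbon is C3. One bond forms, C6-C3, and nothing breaks. In the product, C6 carries both hydrogen and methyl, and C2-C6 and C6-C7 are drawn as single bonds.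

The forecaster reasoned that the barrier would come mainly from the partial loss of ring delocalisation. It expected the early gain from the new bond to offset part of that cost. The unpaired electron in the adduct should spread onto both oxygen-bearing neighbours of C6, and their lone pairs should lower the barrier slightly. The forecaster thought the methyl radical would gain little polar help from the ring. It judged that the remote fluorobenzyl group would have almost no influence. The forecaster also reasoned that an exothermic addition would have an early transition state, with the forming bond to C3 long.

Now for the calculation. Gas-phase electronic energy is meant, measured from the separated molecules. The structures and energies were taken from the neural network potential OrbMol v2.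

For the addition of the radical, the calculation finds a barrier that comes to 5.5 kcal/mol. The blind guess of 8.0 kcal/mol for the barrier lies 2.5 kcal/mol over the calculated value. The step as a whole carries a reaction energy that comes to -21.9 kcal/mol between the isolated, relaxed molecules of both sides. The path began from a single starting conformer.

Next, look at the ring around the attacked carbon. One of its bonds appears as C6-C7 at 1.38 Å in the path's first minimum, C6-C7 at 1.40 Å at the saddle point and C6-C7 at 1.49 Å at the path's end. On the other side of C6, the optimised structures have C2-C6 of length 1.39 Å at the start of the path, C2-C6 at 1.41 Å at the transition state and C2-C6 at 1.50 Å at the product end of the path.

That leaves the new bond, which shows a C6-C3 distance of 1.54 Å at the end of the path and C6-C3 at 2.20 Å at the transition state. The forecast of 2.28 Å for C6-C3 is 0.08 Å longer than the calculated value. The potential was fitted to ωB97M-V/def2-TZVPD. The energy of the separated reactants was raised by four tenths of a kcal/mol, a correction fitted to DFT on steps of this kind.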